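Question: for the reaction `C[C:6]#[N+:2][N-:9][C:8](c1ccc([N+](=O)[O-])cc1)=[O:1]>>C[c:6]1[n:2][n:9][c:8](-c2ccc([N+](=O)[O-])cc2)[o:1]1`, which bonds change, and how high is the barrier in each setting of the calculation?

Answer: C6-O1 is the one bond to be made. Nothing has to be broken outright: C8-O1 drops to a single bond, C6-N2 drops to a double bond and N9-C8 rises to a double bond.

The reactant is an open chain of the atoms C6, N2, N9, C8 and O1, with a methyl group on C6 and a para-nitrophenyl group on C8. C6 is tied to N2 by a triple bond, N2 carries a formal positive charge, N9 carries a formal negative charge, and C8 and O1 form a carbonyl group. The ends of that chain are C6 and O1, so joining them closes a ring of five atoms.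

The electron pairs can be counted round the chain as drawn. The lone pair on N9 goes into N9-C8, the pi pair of C8-O1 goes into C6-O1, and one pi pair of C6-N2 ends on N2 as a lone pair. The formal charges on N2 and N9 are gone in the product, an oxadiazole, which carries the methyl group on C6 and the para-nitrophenyl group on C8. The nitro group is drawn alike on both sides. No atom leaves and none arrives, so the product is an isomer of the reactant. What the drawings leave open is the height of the barrier.

Energies are electronic, at B3LYP-D3(BJ)/def2-SVP; the barrier is counted from the minimum at the reactant end of the path; each number in a solvent rests on single points at the gas-phase geometries and is set against the gas phase; 0.5 kcal/mol or less counts as about the same.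

The calculation finds a barrier of 7.2 kcal/mol in the gas phase for this step.

In the conductor-like model acetonitrile raises the barrier by 1.6 kcal/mol and toluene raises it by 0.8 kcal/mol.

In SMD acetonitrile raises the barrier by 1.7 kcal/mol and toluene raises it by 1.4 kcal/mol.

For toluene SMD leaves the barrier 0.6 kcal/mol above the conductor-like model's, the larger of the two gaps between the models.

By charge is meant the IAO charge.

The labelled atoms are the methyl-bearing carbon C6, the nitrogen N2 bonded to it, the nitrogen N9 bonded to C8, the carbonyl carbon C8 and the carbonyl oxygen O1, and the bonds that change at them are C6-O1, C6-N2, N9-C8 and C8-O1.

At the transition state the labelled atoms bear about as much charge, signs aside, as at the reactant end of the path.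

Take 100 steps computed alike whose labelled atoms bear about as much charge, signs aside, at the transition state: acetonitrile in the conductor-like model lowers the barrier in 46 of them, leaves it about the same in 36 and raises it in 18; this step is among the 18 with the higher barrier; in SMD acetonitrile raises this step's barrier.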